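`CC(=O)[N:7]=[S@@:4](c1cccc(C#N)c1)[CH2:1][CH:9]=[CH2:8]`

Notes for later, reading the drawing. On the nitrogen N7 sits an acetyl group, and on the sulfur S4 an aryl ring with a cyano group meta to S4. S4 also carries the allyl chain through its methylene carbon C1, with C9 as the inner alkene carbon and C8 as the terminal alkene methylene.

The step as drawn: `CC(=O)[N:7]=[S@@:4](c1cccc(C#N)c1)[CH2:1][CH:9]=[CH2:8]>>CC(=O)[N:7]([CH2:8][CH:9]=[CH2:1])[S:4]c1cccc(C#N)c1`.

As drawn, from left to right, this step is a [2,3] rearrangement of an allyl sulfilimine to an N-allyl sulfenamide.

On the left stands the sulfilimine, `[CH2:8]=[CH:9][CH2:1][S@@:4](=[N:7]C(C)=O)c1cccc(C#N)c1`: one neutral molecule with a double bond between sulfur and nitrogen, and with S4 drawn as a stereocentre. On the right stands the sulfenamide, `[CH2:1]=[CH:9][CH2:8][N:7]([S:4]c1cccc(C#N)c1)C(C)=O`: one neutral molecule, an isomer of the one on the left, with a single bond between sulfur and nitrogen, and with S4 carrying no stereo mark.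

One new bond appears on the product side: C8-N7 forms. One bond is gone: C1-S4 breaks. The allyl unit is therefore attached end for end reversed, on nitrogen through the carbon that was the alkene terminus on the left. C9-C1 rises to a double bond. C8-C9 drops to a single bond. On the right C8 is the methylene on N7, and C1 is the terminal alkene methylene. N7 ends up with three single bonds to carbon, carbon and sulfur, one of them the new bond to C8.

The class is one in which one molecule becomes another; the geometries, the harmonic frequencies and the energies all come from one level, B3LYP-D3(BJ)/def2-SVP in the gas phase; the two reaction energies told here are taken between the reactant and the product, each at its lowest located minimum, as the product side's energy less the reactant side's.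

The correction of this step is +1.1 kcal/mol: its reaction energy is -30.4 kcal/mol in electronic energy and -29.3 kcal/mol with zero-point energy.

With the count of molecules unchanged no vibration is won from free motion or lost to it; each vibration holds zero-point energy even at absolute zero, and the correction comes from how stiff the vibrations are on either side.

Whatever the class, over 17,607 computed steps in which one molecule becomes another, the largest with 26 non-hydrogen atoms, the correction has a median of 0.0 kcal/mol, and four in five lie between -0.9 kcal/mol and +1.9 kcal/mol; so the rule by the count of molecules reads, for a step of no known class: its electronic reaction energy unchanged, with 1.9 kcal/mol as the margin.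

In this class by itself 70 steps are counted: a median correction of +1.1 kcal/mol, with four in five from +0.6 kcal/mol to +1.3 kcal/mol; this step's own correction lies inside that range.

Knowing the class sharpens the estimate: add 1.1 kcal/mol to the electronic reaction energy of a further step to reach the one with zero-point energy, margin 0.5 kcal/mol (how far that range reaches from its median: at least four in five of the counted steps stay within that margin); such a margin covers the correction alone and says nothing of how accurate either reaction energy is.

Here the rule by the count of molecules leaves -30.4 kcal/mol as it stands, and the calculation gives -29.3 kcal/mol: a gap of 1.1 kcal/mol, inside that rule's margin of 1.9 kcal/mol.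

The class's rule on this step: -30.4 kcal/mol plus 1.1 kcal/mol gives -29.3 kcal/mol, which is the computed value to the tenth; of the two the class's rule lands nearer. Oxidised sulfur needs a larger basis than def2-SVP. B3LYP-D3(BJ)/def2-SVP puts this step's electronic reaction energy too low: on the same geometries ωB97M-V/def2-TZVP gives -24.0 kcal/mol.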